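`FC(F)(F)[C:1]([CH:5]=[CH2:4])=[CH2:7].c1ccc([N:9]=[O:6])cc1`

The question is how high the barrier of this step stands and on what choices that number depends.

The diene carries a trifluoromethyl group on the inner carbon C1, which is bonded to the methylene end C7, and the other methylene end, C4, is bonded to C5, which bears one hydrogen. In the other partner a phenyl ring sits on N9, and O6 is bonded to N9 alone. The step as drawn is `FC(F)(F)[C:1]([CH:5]=[CH2:4])=[CH2:7].c1ccc([N:9]=[O:6])cc1>>FC(F)(F)[C:1]1=[CH:5][CH2:4][O:6][N:9](c2ccccc2)[CH2:7]1`. As drawn, from left to right, this step is a hetero-Diels-Alder reaction of a diene with a heterodienophile. C7-N9 and C4-O6 form, N9-O6 drops to a single bond, C7-C1 and C5-C4 drop to single bonds, and C1-C5 rises to a double bond. The product ring as drawn has six atoms: C1, C5, C4, O6, N9 and C7.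

The forecaster reasoned that a nitroso partner would be strongly electrophilic and would pair best with an electron-rich diene. It thought the trifluoromethyl group on C1 should work against that match and raise the barrier somewhat above that of a plain diene. For the overall energy, the forecaster reasoned that two pi bonds would be traded for two new single bonds, one carbon-oxygen and one carbon-nitrogen. It expected the lost conjugation of the diene and of the nitroso group with the phenyl ring to temper that gain, and it still expected a clearly exothermic step.

Here the level is ωB97M-V/def2-TZVP//B3LYP-D3(BJ)/def2-SVP in the gas phase, energies are told in electronic energy and a barrier is measured from the separated molecules, save where something else is named. The transition state computed for this step is the exo one. For this saddle point the calculation arrives at a barrier of 19.4 kcal/mol at ωB97M-V/def2-TZVP//B3LYP-D3(BJ)/def2-SVP in the gas phase, in electronic energy, above the separated molecules. The blind forecast of 14.0 kcal/mol for the barrier in electronic energy above the separated molecules at ωB97M-V/def2-TZVP//B3LYP-D3(BJ)/def2-SVP in the gas phase came out 5.4 kcal/mol too low.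

Other kinds of energy give other numbers for the same saddle point. Next comes a barrier of 20.7 kcal/mol at ωB97M-V/def2-TZVP//B3LYP-D3(BJ)/def2-SVP in the gas phase, in electronic energy with zero-point energy, above the separated molecules. One kind further stands a barrier of 20.2 kcal/mol at ωB97M-V/def2-TZVP//B3LYP-D3(BJ)/def2-SVP in the gas phase, in enthalpy, above the separated molecules. Then comes a barrier of 33.3 kcal/mol at ωB97M-V/def2-TZVP//B3LYP-D3(BJ)/def2-SVP in the gas phase, in free energy (harmonic, 1 atm), above the separated molecules, and the change of standard state leads to a barrier of 31.5 kcal/mol at ωB97M-V/def2-TZVP//B3LYP-D3(BJ)/def2-SVP in the gas phase, in free energy (harmonic, 1 M), above the separated molecules. The treatment of low modes after Grimme gives each vibration an entropy between that of a harmonic oscillator and that of a free rotor, closer to the rotor the softer the vibration, while zero-point energy and enthalpy stay harmonic. With that treatment the calculation reaches a barrier of 34.7 kcal/mol at ωB97M-V/def2-TZVP//B3LYP-D3(BJ)/def2-SVP in the gas phase, in free energy (low modes after Grimme, 1 atm), above the separated molecules, and the change of standard state leads to a barrier of 32.8 kcal/mol at ωB97M-V/def2-TZVP//B3LYP-D3(BJ)/def2-SVP in the gas phase, in free energy (low modes after Grimme, 1 M), above the separated molecules.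

The count can also begin at a second starting point, where the two partners already lie together. That start yields a barrier of 22.5 kcal/mol at ωB97M-V/def2-TZVP//B3LYP-D3(BJ)/def2-SVP in the gas phase, in electronic energy, above the complex of the two partners. On the same ladder stand a barrier of 23.6 kcal/mol at ωB97M-V/def2-TZVP//B3LYP-D3(BJ)/def2-SVP in the gas phase, in electronic energy with zero-point energy, above the complex of the two partners and a barrier of 22.2 kcal/mol at ωB97M-V/def2-TZVP//B3LYP-D3(BJ)/def2-SVP in the gas phase, in enthalpy, above the complex of the two partners. Then come a barrier of 27.2 kcal/mol at ωB97M-V/def2-TZVP//B3LYP-D3(BJ)/def2-SVP in the gas phase, in free energy (harmonic, 1 atm), above the complex of the two partners and a barrier of 25.6 kcal/mol at ωB97M-V/def2-TZVP//B3LYP-D3(BJ)/def2-SVP in the gas phase, in free energy (low modes after Grimme, 1 atm), above the complex of the two partners.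

The last matter is where the step leads. The path shows a -32.9 kcal/mol reaction energy at ωB97M-V/def2-TZVP//B3LYP-D3(BJ)/def2-SVP in the gas phase, in electronic energy, between the minima at the two ends of the path. The same path shows a -33.3 kcal/mol reaction energy at B3LYP-D3(BJ)/def2-SVP in the gas phase, in electronic energy, between the minima at the two ends of the path. The step shows a -36.1 kcal/mol reaction energy at ωB97M-V/def2-TZVP//B3LYP-D3(BJ)/def2-SVP in the gas phase, in electronic energy, between the separate, relaxed molecules of the two sides. The blind forecast of -26.0 kcal/mol for the reaction energy in electronic energy between the separate, relaxed molecules of the two sides at ωB97M-V/def2-TZVP//B3LYP-D3(BJ)/def2-SVP in the gas phase came out 10.1 kcal/mol too high.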